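`c1ccc([C:2]#[N+:1][CH2-:9])cc1.FC(F)C[C:3]#[CH:8]>>FC(F)C[C:3]1=[CH:8][CH2:9][N:1]=[C:2]1c1ccccc1`

`[CH:2]#[N+:1][CH2-:9].FC(F)C[C:3]#[CH:8]>>FC(F)C[C:3]1=[CH:8][CH2:9][N:1]=[CH:2]1`

The two reactions drawn here belong to one class: read from left to right, each is a 1,3-dipolar cycloaddition of a nitrile ylide to an alkyne.

The single change between the two structures sits on C2 of the nitrile ylide: the phenyl member carries a phenyl ring on that carbon, the hydrogen member a hydrogen atom. Each ylide has a three-atom core of C2, N1 and C9. C2 is triply bonded to N1, which bears the formal positive charge, and N1 is singly bonded to C9, a methylene end with the formal negative charge. Both members share one partner, a terminal alkyne. Its triple bond joins C3 to C8; C8 carries a hydrogen atom, and C3 carries a methylene group linked to a carbon with two fluorine atoms and one hydrogen atom. Two bonds form in each reaction: C2-C3 joins the carbon end of the ylide core to the substituted alkyne carbon, and C9-C8 joins the methylene end to the terminal alkyne carbon. No connection between atoms is lost. The varied group stands directly on C2, an atom of a new bond. The products are five-membered rings of N1, C2, C3, C8 and C9, with no formal charges. C3-C8 is a double bond in the ring, and a second double bond links N1 to C2. C3 keeps the fluorinated side chain, and C9 is a methylene carbon of the ring.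

Two barriers that lie 1.0 kcal/mol or less apart count as too close to call; the geometries come from B3LYP-D3(BJ)/def2-SVP for both levels; for either member a barrier is the height above the separated molecules; all barriers here are electronic energies in the gas phase.

At B3LYP-D3(BJ)/def2-SVP, the phenyl member has a barrier of 4.7 kcal/mol and the hydrogen member one of 6.1 kcal/mol; the phenyl member's is the lower by 1.4 kcal/mol.

The phenyl member's barrier stands at 6.1 kcal/mol and the hydrogen member's at 7.3 kcal/mol at B3LYP-D3(BJ)/def2-TZVP, a gap of 1.2 kcal/mol with the phenyl member as the lower.

Going from B3LYP-D3(BJ)/def2-SVP to B3LYP-D3(BJ)/def2-TZVP, the barrier of the phenyl member moves by +1.4 kcal/mol, that of the hydrogen member by +1.2 kcal/mol: the gap (the hydrogen member's barrier less the phenyl member's) goes from +1.4 kcal/mol to +1.2 kcal/mol and so moves by 0.2 kcal/mol.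

With 164 pairs of 191 reactions of this class counted, a gap moves by 0.2 kcal/mol in the median where a barrier moves by 1.6 kcal/mol (sizes alone), and by 0.6 kcal/mol or less in eight pairs of ten; counted over the 113 pairs whose gap is called at B3LYP-D3(BJ)/def2-SVP: the same order at B3LYP-D3(BJ)/def2-TZVP in 101, the other order in none, too close to call in 12; the count takes in this pair too.

Should a further pair of this class come up, what the gap is at B3LYP-D3(BJ)/def2-SVP serves as the estimate at B3LYP-D3(BJ)/def2-TZVP, and eight of ten stay within 0.6 kcal/mol of that; a single barrier is another matter: its median move, 1.6 kcal/mol, is at least twice the gap's, 0.2 kcal/mol; what is counted is what the change of level does to a pair's gap, not the error of either level.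

Worked on this pair: a move of 0.2 kcal/mol, within the allowance of 0.6 kcal/mol; the order of the two holds, with the phenyl member the lower at B3LYP-D3(BJ)/def2-SVP as at B3LYP-D3(BJ)/def2-TZVP.

How often such an estimate holds was counted on some computed cases of the class; for further cases it may hold less often.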